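`CC(=O)[C:1]#[N+:7][N-:9]C.C[N:8]=[CH2:6]`

Which bonds get made and which get broken, going by the labels C1, N7, N9, C6 and N8, in `CC(=O)[C:1]#[N+:7][N-:9]C.C[N:8]=[CH2:6]>>CC(=O)[C:1]1=[N:7][N:9](C)[CH2:6][N:8]1C`? As drawn, from left to right, this step is a 1,3-dipolar cycloaddition of a nitrile imine to an imine. The nitrile imine `CC(=O)[C:1]#[N+:7][N-:9]C` has C1 triple-bonded to N7, which carries the formal plus charge; N7 is singly bonded to N9, which carries the formal minus charge. An acetyl group sits on C1 and a methyl group on N9. The imine `C[N:8]=[CH2:6]` has N8 double-bonded to C6: N8 bears a methyl group, and C6 is a methylene end with two hydrogens. The product `CC(=O)[C:1]1=[N:7][N:9](C)[CH2:6][N:8]1C` is a neutral ring of five atoms with no formal charges: C1, N7, N9, C6 and N8 in that order around it. New on the product side are two bonds: C1-N8, from the acetyl-bearing carbon to the imine nitrogen, and N9-C6, from the methyl-bearing nitrogen to the methylene carbon. No bond between labelled atoms is gone altogether. N8-C6 drops to a single bond. C1-N7 is drawn triple in the nitrile imine and double in the product. N8 and N9 each have three single bonds in the product, one of them to a methyl group. Only the level of the energy changes: the geometries are those of B3LYP-D3(BJ)/def2-SVP; reaction energies are differences between the separate, relaxed molecules of the two sides; the comparison is of electronic energies in the gas phase. This step's reaction energy is -63.9 kcal/mol at M06-2X/def2-TZVP and -66.6 kcal/mol at ωB97M-V/def2-TZVP; the shift is -2.7 kcal/mol. In this class, with 49 steps counted, the shift has its median at -2.6 kcal/mol; -3.2 kcal/mol to -1.9 kcal/mol holds eight of ten; among those counted, this step lies inside that span. With a further step of this class in hand, the reaction energy at ωB97M-V/def2-TZVP is estimated as the one at M06-2X/def2-TZVP less 2.6 kcal/mol, usually to within 0.7 kcal/mol, as far as that span reaches from the median; it is the shift's spread that the margin measures: how near either level comes to the true value is another matter. Worked on this step, -63.9 kcal/mol less 2.6 kcal/mol makes -66.5 kcal/mol, against -66.6 kcal/mol at ωB97M-V/def2-TZVP, 0.1 kcal/mol away, inside the margin.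

How often such an estimate holds was counted on some computed cases of the class; for further cases it may hold less often.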